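`C[C:5]1=[C:2](c2ccccc2)[CH2:7]C[CH2:9]1`

Look first at what sits around the reacting atoms, because you can read all of it off the drawing. C2 carries a phenyl ring and C5 carries a methyl group, and these two carbons share the double bond of a five-membered ring. C7 is bonded to C2, C9 is bonded to C5, and one further ring carbon links C7 to C9. H7 sits on C7 and H9 sits on C9.

Here is the step as drawn: `C[C:5]1=[C:2](c2ccccc2)[CH2:7]C[CH2:9]1>>C[C:5]1=[CH:9]C[CH:7]=[C:2]1c1ccccc1.[H][H]`.

As drawn, from left to right, this step is a loss of dihydrogen from a five-membered ring (a 1,4-elimination across the ring).

Now compare the two sides. H7-C7 and C9-H9 break, and H7-H9 forms. C7-C2 and C5-C9 each rise to a double bond, while C2-C5 drops to a single bond.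

What would you expect from these structures alone? The forecaster reasoned that all of this would pass through one cyclic transition state in a single stage. The forecaster thought the step would be costly because two strong carbon-hydrogen bonds would have to be largely broken before H7-H9 could compensate. It reasoned that the step would be uphill, and that the transition state should therefore lie late. The forecaster expected H7-C7 to run ahead of C9-H9 because the new double bond at C7 would gain conjugation with the phenyl group at once, while the new double bond toward C5 would have only the methyl group to help it.

Now for the calculation. Unless something else is named, an energy here is an electronic energy at B3LYP-D3(BJ)/def2-SVP in the gas phase and a barrier is counted from the minimum at the reactant end of the path. By bond order is meant the Wiberg bond order in the IAO basis.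

Take the climb first, and keep your eye on H7, H9, C7 and C9: 25% into the stretch of the path in which the bonds change, the electronic energy at B3LYP-D3(BJ)/def2-SVP in the gas phase stands at 53.4 kcal/mol above the minimum at the reactant end of the path; H7-H9 is 1.23 Å long (bond order 0.21), H7-C7 is 1.40 Å long (0.67), C9-H9 is 1.41 Å long (0.66).

Where does the transition state lie? The transition state comes at 41% of the stretch of the path in which the bonds change. The blind forecast that the transition state would be late does not hold: at the transition state the three forming and breaking bonds stand, on average, at 55% of their change in bond order; under 40% counts as early and over 60% as late, so it is central; the per cent of the stretch measures something else, the place on the way.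

And do H7-C7 and C9-H9 change together or one after the other? The blind forecast that H7-C7 would change before C9-H9 along the path does not hold: along the path C9-H9 and H7-C7 change together. C9-H9 and H7-C7 are about equally far along at the transition state.

On the shape of the path, the blind forecast that the path would run in one stage holds: along the path the bonds change in one stage.

How high is the top of the climb? The calculation offers a barrier that comes to 64.6 kcal/mol in electronic energy above the minimum at the reactant end of the path at ωB97M-V/def2-TZVP//B3LYP-D3(BJ)/def2-SVP in the gas phase. Alongside it stands a barrier that comes to 60.9 kcal/mol in electronic energy above the minimum at the reactant end of the path at B3LYP-D3(BJ)/def2-SVP in the gas phase. The blind forecast of 62.0 kcal/mol for the barrier in electronic energy above the minimum at the reactant end of the path at B3LYP-D3(BJ)/def2-SVP in the gas phase proved 1.1 kcal/mol too high, which counts as a hit.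

Now go on beyond the saddle point. Look again at H7-H9, H7-C7 and C9-H9: 93% into the stretch of the path in which the bonds change, the electronic energy at B3LYP-D3(BJ)/def2-SVP in the gas phase stands at 45.0 kcal/mol above the minimum at the reactant end of the path; H7-H9 is 0.77 Å long (bond order 0.91), H7-C7 is 2.10 Å long (0.05), C9-H9 is 2.12 Å long (0.05).

The path goes on beyond the point at 93% of that stretch: the energy there is still 13.0 kcal/mol above the minimum at the product end of the path. The step shows a 32.0 kcal/mol reaction energy in electronic energy between the minima at the two ends of the path at B3LYP-D3(BJ)/def2-SVP in the gas phase.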